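Start with the drawing, and with what sits on the atoms that react: `C[C:8]#[N+:1][O-:6].C[C:9](C(F)(F)F)=[O:3]>>C[C:8]1=[N:1][O:6][C@@:9](C)(C(F)(F)F)[O:3]1`.

As drawn, from left to right, this step is a 1,3-dipolar cycloaddition of a nitrile oxide to a carbonyl group.

On the nitrile oxide, a methyl group sits on C8, which is triply bonded to N1; N1 carries the formal positive charge and O6, at the end of the chain, the formal negative one. On the ketone, the carbonyl carbon C9 bears a methyl group and a trifluoromethyl group, and O3 is its carbonyl oxygen. The reacting ends of the nitrile oxide are C8 and O6; those of the ketone are O3 and C9. Two bonds form: C8-O3 joins the nitrile oxide carbon to the carbonyl oxygen, and O6-C9 joins the oxide oxygen to the carbonyl carbon. C8-N1 is drawn as a triple bond on the left and as a double bond on the right. O3-C9 drops to a single bond. In the product both formal charges are gone, and C8, N1, O6, C9 and O3 make up a ring of five atoms. C9 carries four different groups, methyl, trifluoromethyl, O3 and O6, and is drawn as a stereocentre of defined configuration.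

Each barrier stands above the separated molecules; the geometries are those optimised in the gas phase, and a solvent model enters by single-point energies on them; every barrier here is an electronic energy at B3LYP-D3(BJ)/def2-SVP.

For this step a barrier of 5.3 kcal/mol in the gas phase stands beside one of 7.9 kcal/mol in a conductor-like polarizable continuum model of acetonitrile, a shift of +2.6 kcal/mol with the change of medium.

Taking the 72 counted steps of the class together, the shifts centre on a median of +2.8 kcal/mol, with eight of ten inside +2.3 kcal/mol to +3.5 kcal/mol; this step belongs to those counted and lies within that span.

Where a further step of this class comes in, the estimate of the barrier in the conductor-like model of acetonitrile is the value in the gas phase plus 2.8 kcal/mol, in most cases within 0.7 kcal/mol, the farthest that the span runs from its median; no error of a continuum model is in that margin, only the spread of the shift.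

For the step at hand, 5.3 kcal/mol plus 2.8 kcal/mol gives 8.1 kcal/mol; in the conductor-like model of acetonitrile the calculation finds 7.9 kcal/mol; the two lie 0.2 kcal/mol apart, inside the margin; without the 2.8 kcal/mol of the rule the gap is 2.6 kcal/mol.

How often such an estimate holds was counted on some computed cases of the class; for further cases it may hold less often.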